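What is the barrier of the step `Cl[C:4]([CH:7]=[CH2:6])=[CH2:2].Fc1c(F)c(F)c(C[CH:9]=[O:1])c(F)c1F>>Fc1c(F)c(F)c(C[C@H:9]2[CH2:6][CH:7]=[C:4](Cl)[CH2:2][O:1]2)c(F)c1F`, and what does its transition state look like? The forecaster could see the structures, the bonds that change, the level and the medium, but it could see no number from the calculation.

As drawn, from left to right, this step is a hetero-Diels-Alder reaction of a diene with a heterodienophile. Partner A is `[CH2:6]=[CH:7][C:4](=[CH2:2])Cl`, which bears C2, C4, C6 and C7, and partner B is `[O:1]=[CH:9]Cc1c(F)c(F)c(F)c(F)c1F`, which bears O1 and C9. Two bonds form, C6-C9 and C2-O1, and the product ring holds six atoms: O1, C9, C6, C7, C4 and C2. C9-O1, C6-C7 and C4-C2 each drop to a single bond, and C7-C4 rises to a double bond. Chlorine stays on C4, and C9 keeps its methylene link to the pentafluorinated benzene ring.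

The forecaster reasoned that partner A would act as the electron-rich component. It reasoned that C9 would carry the greatest acceptor character. The forecaster expected oxygen to be the poorer partner for bonding to an unsubstituted end carbon. From this it concluded that C6-C9 should be the shorter forming bond. Both forming bonds should be roughly equally developed in the geometry of the ring. The forecaster concluded that the transition state should lie at the centre of the path. The forecaster thought that an uncatalysed carbonyl partner should set the scale of the barrier. It reasoned that the fluorinated ring should pull electron density from the carbonyl and reduce the barrier slightly.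

The geometry of the saddle point comes next. The calculation places C6-C9 measuring 2.05 Å at the transition state. The forecast of 2.05 Å for C6-C9 is exactly the calculated value and counts as a hit. For the carbon-oxygen bond, the optimised structure has C2-O1 measuring 2.02 Å. The forecast of 2.25 Å for C2-O1 is 0.23 Å longer than the calculated value. The closed ring has C6-C9 measuring 1.53 Å at the product end of the path and C2-O1 measuring 1.41 Å.

Charges are IAO charges and bond orders are Wiberg bond orders in the IAO basis, at B3LYP-D3(BJ)/def2-SVP. The two forming bonds show C6-C9 with a bond order of 0.47 at the transition state and C2-O1 with a bond order of 0.36. Along the carbon chain of partner A, the same structure has C7-C4 with a bond order of 1.39, C6-C7 with a bond order of 1.42 and C4-C2 with a bond order of 1.45. The carbonyl unit of partner B shows C9-O1 with a bond order of 1.45. C6-C9 has made 47% of its change in bond order, and C2-O1 has made 37% of its change in bond order. On average the two forming bonds stand at 42% of their change in bond order. The blind forecast that the transition state would be central holds: the saddle point is central. In addition, along the path the bonds change in one stage.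

Charge is the next question. Partner A has given up 0.19 e of charge at the transition state, and partner B has taken up 0.19 e of charge at the transition state. The oxygen atom shows -0.36 e on O1 at the reactant end of the path and then -0.44 e on O1 at the transition state. The carbonyl carbon shows 0.27 e on C9 at the reactant end of the path and then 0.17 e on C9 at the transition state. The two end carbons of partner A show -0.29 e on C2 at the reactant end of the path and then -0.14 e on C2 at the transition state at one end, and -0.28 e on C6 at the reactant end of the path and then -0.29 e on C6 at the transition state at the other.

The energy remains. Unless something else is named, an energy here is an electronic energy at ωB97M-V/def2-TZVP on geometries from B3LYP-D3(BJ)/def2-SVP in the gas phase and a barrier is counted from the separated molecules. Reshaping the molecules costs 27.1 kcal/mol of electronic energy to distort partner A into its transition-state shape at B3LYP-D3(BJ)/def2-SVP in the gas phase. Partner B requires 15.6 kcal/mol of electronic energy to distort partner B into its transition-state shape at B3LYP-D3(BJ)/def2-SVP in the gas phase. Against these costs stands an electronic interaction energy of -26.0 kcal/mol between the two distorted partners at the transition state at B3LYP-D3(BJ)/def2-SVP in the gas phase. The 27.1 kcal/mol of electronic energy to distort partner A, the 15.6 kcal/mol of electronic energy to distort partner B and the electronic interaction energy of -26.0 kcal/mol between them add up to the barrier of 16.7 kcal/mol in electronic energy above the separated molecules at B3LYP-D3(BJ)/def2-SVP in the gas phase. The step as a whole comes to a reaction energy of -29.6 kcal/mol between the separate, relaxed molecules of the two sides, in electronic energy at ωB97M-V/def2-TZVP//B3LYP-D3(BJ)/def2-SVP in the gas phase.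

How high is the climb? With the saddle point and the minima on both sides kept as optimised at B3LYP-D3(BJ)/def2-SVP, the barrier in electronic energy above the separated molecules in the gas phase comes to 16.7 kcal/mol at B3LYP-D3(BJ)/def2-SVP, 16.2 kcal/mol at B3LYP-D3(BJ)/6-31G(d), 22.3 kcal/mol at B3LYP-D3(BJ)/def2-TZVP, 24.6 kcal/mol at M06-2X/def2-TZVP and 24.3 kcal/mol at ωB97M-V/def2-TZVP. The blind forecast of 27.0 kcal/mol for the barrier in electronic energy above the separated molecules at ωB97M-V/def2-TZVP//B3LYP-D3(BJ)/def2-SVP in the gas phase lies 2.7 kcal/mol over the calculated value.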